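Start at the reactant end, with every bond still as drawn. The starting species is `[H]/[O+:7]=[C-:6]/[C:2](CN)=[CH2:5]`. C6 is the carbon that carries the formal negative charge, and it is drawn with a double bond to O7, the oxygen that bears a hydrogen and the formal positive charge. C6 is attached to C2. C2 in turn holds the aminomethyl group and is drawn with a double bond to the terminal methylene carbon C5. So C5, C2 and C6 form a chain of three carbons with C2 in the middle, and the two ends of that chain have no bond between them.

The product is `NC[C:2]1=[C:6]([OH:7])[CH2:5]1`, a ring of three carbons bearing a hydroxyl group on C6 and the aminomethyl group on C2. Reading one drawing against the other gives the bookkeeping. C5-C6 forms, and this is the only new bond. C6-O7 drops to a single bond. C6-C2 rises to a double bond. C5-C2 drops to a single bond. The reacting atoms form a ring of three atoms at the transition state.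

Several things are open. How far along the path does the new bond come into being? Where does the transition state lie? Do the four bond changes run as one event or as separate ones? And how high is the climb?

Two conventions are needed for the walk along the path: bond orders are Wiberg bond orders in the IAO basis, and what follows is electronic energy at B3LYP-D3(BJ)/def2-SVP in the gas phase wherever nothing else is named, with each barrier counted from the minimum at the reactant end of the path.

On the matter of sequence, along the path the bonds change in one stage.

The thing to watch is the gap between the two ends of the carbon chain. For the new bond, C5-C6 reaches half of its change at 45% of the stretch of the path in which the bonds change. Look next at a point close by, with an eye on the distance between C5 and C6 and on the energy: at 49% of the stretch of the path in which the bonds change the electronic energy at B3LYP-D3(BJ)/def2-SVP in the gas phase is 27.6 kcal/mol above the minimum at the reactant end of the path, with C5-C6 at 2.08 Å (bond order 0.60).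

Where is the top of the hill? In the calculation, the transition state comes at 59% of the stretch of the path in which the bonds change. By the measure of the bonds, judged by how far the bond changes have come, the transition state is late.

How high is it? The path itself shows a barrier of 29.7 kcal/mol in electronic energy above the minimum at the reactant end of the path at B3LYP-D3(BJ)/def2-SVP in the gas phase. A single-point energy on the same geometries yields a barrier of 34.3 kcal/mol in electronic energy above the minimum at the reactant end of the path at ωB97M-V/def2-TZVP//B3LYP-D3(BJ)/def2-SVP in the gas phase.

What remains is the far side of the hill, where the ring is there to be inspected. The quantities to read are again the distance across C5 and C6, the order of that bond, and where the energy stands against the starting minimum: at 95% of the stretch of the path in which the bonds change the electronic energy at B3LYP-D3(BJ)/def2-SVP in the gas phase is 0.5 kcal/mol below the minimum at the reactant end of the path, with C5-C6 at 1.57 Å (bond order 0.92).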